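Let us stand at the reactant end of the path and simply look at the molecule. You have `CC(C)[C:9]1(C)[O:1][NH:4]1`. Three atoms make up a small ring: the carbon C9, the oxygen O1 and the nitrogen N4. C9 also carries a methyl group and an isopropyl group, and N4 carries one hydrogen. All three ring bonds are drawn single, and no atom bears a formal charge.

Now look at the other end, `CC(C)/[C:9](C)=[NH+:4]\[O-:1]`. What is different? The ring is gone. C9-O1 breaks, and that is the only bond drawn as lost. C9-N4 rises to a double bond. The nitrogen, still holding its hydrogen, is now drawn with a positive formal charge, and the oxygen, attached to nitrogen alone, with a negative one. No new bond is drawn between atoms that were apart, and no atom leaves the molecule. The whole reaction reads `CC(C)[C:9]1(C)[O:1][NH:4]1>>CC(C)/[C:9](C)=[NH+:4]\[O-:1]`.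

So what do you want to know as you walk along? How long is C9-O1 at each stop, and what does each stop cost in energy? Where along the walk does the transition state lie? How high is the barrier? Does the opening happen in a single sweep, or is there a pause on the way?

Two conventions, then we go. For the bookkeeping of electrons, charges are IAO charges and bond orders are Wiberg bond orders in the IAO basis. For the energies, energies are given in electronic energy at B3LYP-D3(BJ)/def2-SVP in the gas phase, unless something else is named, and a barrier is counted from the minimum at the reactant end of the path.

Take the question of the pause at once: the path runs in one stage.

Our first stop is in the opening part of the stretch. Keep your eyes on the carbon and the oxygen of the ring, the pair that has to part. The calculation finds that at 22% of the stretch of the path in which the bonds change the electronic energy at B3LYP-D3(BJ)/def2-SVP in the gas phase is 16.5 kcal/mol above the minimum at the reactant end of the path, with C9-O1 at 1.61 Å (bond order 0.83).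

What to look at next? The same two atoms again, since nothing else in the drawing is cut. Note the distance and the bond order you have just heard, and hold them beside what comes at the second stop, close to the end of the stretch. There, at 95% of that stretch the energy is 40.1 kcal/mol, with C9-O1 at 2.02 Å (bond order 0.41).

Where is the transition state, then? In the computed path the transition state comes at 95% of the stretch of the path in which the bonds change. And how is that position to be judged? Here judged by how far the bond changes have come, the transition state is late.

You may also ask at which point the breaking bond passes its midpoint. The answer is that C9-O1 is half changed at 66% of the stretch of the path in which the bonds change.

That leaves the height of the climb. Opening the ring of three reacting atoms has a barrier in electronic energy above the minimum at the reactant end of the path at B3LYP-D3(BJ)/def2-SVP in the gas phase that comes to 40.1 kcal/mol. With the energy evaluated again on the same geometries, the step has a barrier in electronic energy above the minimum at the reactant end of the path at ωB97M-V/def2-TZVP//B3LYP-D3(BJ)/def2-SVP in the gas phase that comes to 43.1 kcal/mol.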